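We stand at the reactant end of the path, and the whole step goes on the board: `C[C:2]([CH3:1])=[CH:7][C-:5](C)[N+:3]#[C:8]C(F)(F)F>>C[C:2](=[CH2:1])/[CH:7]=[C:5](C)\[N:3]=[CH:8]\C(F)(F)F`.

As drawn, from left to right, this step is a [1,6] shift of hydrogen from a methyl group, cis to the dipole on the far carbon of the vinyl group, to the nitrile carbon of a C-vinyl nitrile ylide, giving a 2-azatriene.

Let us read the left side slowly. C1 is a methyl carbon on C2, and H1 is one of its hydrogens. C2 carries another methyl group and is double-bonded to C7. C7 is joined to C5, and C5 carries a methyl group and the formal negative charge. C5 is bonded to N3, which carries the formal positive charge, and the triple bond from N3 leads to C8, which holds the trifluoromethyl group.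

Now the right side. The former H1 is bonded to C8 there, and the formal charges are gone. One bond forms and one breaks: H1-C8 forms, H1-C1 breaks. Along the carbon chain, C1-C2 rises to a double bond, C2-C7 drops to a single bond, and C7-C5 rises to a double bond; beyond it, N3-C8 drops from a triple to a double bond.

So H1 is the atom to watch, with C1 on one side of it and C8 on the other. We need a common footing for the energies on the board: what follows is electronic energy at B3LYP-D3(BJ)/def2-SVP in the gas phase, with each barrier counted from the minimum at the reactant end of the path, wherever nothing else is named. For the bonds to H1, the bond orders are of Wiberg's kind, in the IAO basis and the charges are IAO charges.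

The bonds to look at now are H1-C1 and H1-C8. In the calculation, the point at 4% of the stretch of the path in which the bonds change has an electronic energy at B3LYP-D3(BJ)/def2-SVP in the gas phase of 5.5 kcal/mol above the minimum at the reactant end of the path, with 2.06 Å for H1-C8 (bond order 0.05), 1.11 Å for H1-C1 (0.89).

Where does the transition state lie? 62% of the stretch of the path in which the bonds change lies before the transition state.

How far have the two bonds to H1 come there in bond order? At the transition state the two forming and breaking bonds stand, on average, at 44% of their change in bond order; under 40% counts as early and over 60% as late, so it is central; the per cent of the stretch measures something else, the place on the way.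

How high does that transition state stand? The calculation finds a 12.5 kcal/mol barrier at B3LYP-D3(BJ)/def2-SVP in the gas phase, in electronic energy, above the minimum at the reactant end of the path, and beside it stands a 16.7 kcal/mol barrier at ωB97M-V/def2-TZVP//B3LYP-D3(BJ)/def2-SVP in the gas phase, in electronic energy, above the minimum at the reactant end of the path.

The path runs in one stage.

Past the transition state we return to H1, and to H1-C8 and H1-C1 in particular. On the computed path, the point at 75% of the stretch of the path in which the bonds change has an electronic energy at B3LYP-D3(BJ)/def2-SVP in the gas phase of 7.1 kcal/mol above the minimum at the reactant end of the path, with 1.17 Å for H1-C8 (bond order 0.72), 1.60 Å for H1-C1 (0.20).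

The point at 75% of that stretch is not the path's end: its energy stands 23.4 kcal/mol above the minimum at the product end of the path.

For the step as a whole, the calculation gives a reaction energy of -16.3 kcal/mol at B3LYP-D3(BJ)/def2-SVP in the gas phase, in electronic energy, between the minima at the two ends of the path.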